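The question is what the barrier of this step is, given that one saddle point can be quoted as several correct numbers.

The reaction as drawn is `COC(=O)[C:6](C)=[N+:4]=[N-:2].COCC[C:9]#[CH:3]>>COCC[C:9]1=[CH:3][C@:6](C)(C(=O)OC)[N:4]=[N:2]1`. On the diazo carbon C6 sit a methyl group and the ester group, and N4 and N2 make up the rest of the diazo unit. On the alkyne, C3 is the terminal carbon and carries its hydrogen, while C9 carries the methoxyethyl chain. The step drawn here, read from left to right, is a 1,3-dipolar cycloaddition of a diazo compound to an alkyne. Two bonds form, C6-C3 and N2-C9. The product as drawn holds a ring of five atoms.

How high does the saddle point stand above the starting materials? How does that height change from one kind of energy to the next? And from which starting point is it counted?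

Unless something else is named, an energy here is an electronic energy at ωB97M-V/def2-TZVP on geometries from B3LYP-D3(BJ)/def2-SVP in the gas phase and a barrier is counted from the separated molecules. On that footing the step has an 18.4 kcal/mol barrier in electronic energy above the separated molecules at ωB97M-V/def2-TZVP//B3LYP-D3(BJ)/def2-SVP in the gas phase. The first correction brings in the zero-point vibrations, and the step then has a 19.4 kcal/mol barrier in electronic energy with zero-point energy above the separated molecules at ωB97M-V/def2-TZVP//B3LYP-D3(BJ)/def2-SVP in the gas phase.

The enthalpy of activation is the heat content of the saddle point minus that of the starting point, with thermal energy and the pressure-volume term included alongside the electronic and zero-point energy. In that kind of energy the step has an 18.9 kcal/mol barrier in enthalpy above the separated molecules at ωB97M-V/def2-TZVP//B3LYP-D3(BJ)/def2-SVP in the gas phase. At B3LYP-D3(BJ)/def2-SVP in the gas phase, enthalpy in place of electronic energy moves the barrier, counted from the separated molecules, by 0.5 kcal/mol: the two values count as about the same.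

Free energy comes next, and here the step has a 32.8 kcal/mol barrier in free energy (harmonic, 1 atm) above the separated molecules at ωB97M-V/def2-TZVP//B3LYP-D3(BJ)/def2-SVP in the gas phase. At B3LYP-D3(BJ)/def2-SVP in the gas phase, free energy (harmonic, 1 atm) in place of electronic energy raises the barrier, counted from the separated molecules, by 14.4 kcal/mol. The low modes can also be treated after Grimme, and that treatment gives a 33.6 kcal/mol barrier in free energy (low modes after Grimme, 1 atm) above the separated molecules at ωB97M-V/def2-TZVP//B3LYP-D3(BJ)/def2-SVP in the gas phase. The standard state is the last item on this ladder: the harmonic treatment gives a 30.9 kcal/mol barrier in free energy (harmonic, 1 M) above the separated molecules at ωB97M-V/def2-TZVP//B3LYP-D3(BJ)/def2-SVP in the gas phase, and the Grimme treatment gives a 31.7 kcal/mol barrier in free energy (low modes after Grimme, 1 M) above the separated molecules at ωB97M-V/def2-TZVP//B3LYP-D3(BJ)/def2-SVP in the gas phase.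

So far the count has started from the separated molecules. The other starting point is the complex that the two partners form. From there the step has a 22.0 kcal/mol barrier in electronic energy above the complex of the two partners at ωB97M-V/def2-TZVP//B3LYP-D3(BJ)/def2-SVP in the gas phase. The free-energy counterpart is a 25.2 kcal/mol barrier in free energy (harmonic, 1 M) above the complex of the two partners at ωB97M-V/def2-TZVP//B3LYP-D3(BJ)/def2-SVP in the gas phase. The distance between the two zeros has a figure of its own. Counted from the complex of the two partners the barrier in electronic energy at B3LYP-D3(BJ)/def2-SVP in the gas phase is 6.5 kcal/mol higher than counted from the separated molecules. The depth of the complex is no sharp number here: in a double-zeta basis close partners borrow each other's basis functions, and that lowers both the complex and the transition state by a few kcal/mol against the separated molecules.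

Last comes where the step leads. The step has a reaction energy of -40.3 kcal/mol in electronic energy between the minima at the two ends of the path at B3LYP-D3(BJ)/def2-SVP in the gas phase. It also has a reaction energy of -45.4 kcal/mol in electronic energy between the minima at the two ends of the path at ωB97M-V/def2-TZVP//B3LYP-D3(BJ)/def2-SVP in the gas phase.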